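On the left of `COC[N:1]=[C:7]=[N:8]C.C[C:4](=[O:5])[OH:9]>>COC/[N:1]=[C:7](/[NH:8]C)[O:5][C:4](C)=[O:9]`, a methoxymethyl group sits on N1 and a methyl group on N8, with C7 between these two nitrogens. In the acid, a methyl group sits on C4, which carries the carbonyl oxygen O5 and the hydroxyl oxygen O9, and H9 sits on O9.

The step drawn here, read from left to right, is an addition of a carboxylic acid to a carbodiimide over a ring of six, giving the O-acylisourea.

What stands on each side? The left side holds two separate molecules: the carbodiimide `CN=C=NCOC` and acetic acid, `CC(=O)O`. The right side holds one molecule, `CN/C(=N/COC)OC(C)=O`.

Which bonds are new on the product side? N8-H9 forms, and C7-O5 forms, joining the acid to the central carbon of the carbodiimide.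

Which bond is gone? O9-H9 breaks, and H9 passes from O9 to N8.

What becomes of the drawn double bonds at the reacting atoms? N8-C7 drops to a single bond. O5-C4 drops to a single bond, and C4-O9 rises to a double bond.

What surrounds the reacting atoms on the right? C7 is bonded to three heteroatoms: N1, N8 and O5. N8 carries the former H9 and a methyl group, and O9 is now the carbonyl oxygen on C4.

The comparison is of electronic energies in the gas phase; each reaction energy is taken between the separate, relaxed molecules of the two sides; only the level of the energy changes: the geometries are those of B3LYP-D3(BJ)/def2-SVP.

From B3LYP-D3(BJ)/def2-SVP to B3LYP-D3(BJ)/def2-TZVP this step's reaction energy goes from -22.6 kcal/mol to -15.3 kcal/mol; the shift is +7.3 kcal/mol.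

Among the 49 steps counted for this class, the same change of level shifts the reaction energy by +6.5 kcal/mol in the median, by +6.1 kcal/mol to +7.3 kcal/mol in eight of ten; this step, one of those counted, lies at the upper end of that span.

On a further step of the class, the reaction energy at B3LYP-D3(BJ)/def2-TZVP is estimated as the one at B3LYP-D3(BJ)/def2-SVP plus 6.5 kcal/mol, usually to within 0.8 kcal/mol, as far as that span reaches from the median; the margin is on the shift between the two levels alone, not on how accurate either level is.

For this step the rule yields -22.6 kcal/mol plus 6.5 kcal/mol, that is -16.1 kcal/mol; at B3LYP-D3(BJ)/def2-TZVP the calculation gives -15.3 kcal/mol; the difference, 0.8 kcal/mol, is inside the margin.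

How often such an estimate holds was counted on some computed cases of the class; for further cases it may hold less often.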